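`C[N:1]=[N+:5]=[N-:4].C/[CH:2]=[CH:9]/C=O`

Two bonds have to be made: N1-C2 forms and N4-C9 forms. No bond of the drawn structures breaks outright. The partners are `C[N:1]=[N+:5]=[N-:4]`, whose three nitrogen atoms N1, N5 and N4 stand in a row, and `C/[CH:2]=[CH:9]/C=O`, whose carbon atoms C2 and C9 are joined by a double bond next to the aldehyde group.

What else has to give way? C2-C9 drops to a single bond. N1-N5 drops to a single bond too. With labels the whole step reads `C[N:1]=[N+:5]=[N-:4].C/[CH:2]=[CH:9]/C=O>>C[N:1]1[N:5]=[N:4][C@H:9](C=O)[C@H:2]1C`, and the product `C[C@@H:2]1[C@@H:9](C=O)[N:4]=[N:5][N:1]1C` holds a ring of five atoms, with the methyl group on C2 and the aldehyde group on C9.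

What does the arrangement at the top of the path look like? At the saddle point the reacting atoms N1, N5, N4, C9 and C2 form a ring of five atoms, and the aldehyde carbonyl group is s-cis to the reacting C2-C9 double bond. The saddle point and the minima on both sides were optimised at B3LYP-D3(BJ)/def2-SVP in the gas phase. Every other level named below is a single point on those structures.

How high is the barrier, and how does the number differ when another level evaluates the same structures? A convention is needed to begin with: the level is B3LYP-D3(BJ)/def2-SVP in the gas phase and the energies are given in electronic energy, unless something else is named; a barrier is counted from the separated molecules.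

Three other levels are at hand, and they are taken with the basis set of the geometry at the start, then the two with the other basis set. What does each do to the barrier?

For the level that keeps the basis set, the calculation finds that in electronic energy in the gas phase, the change from B3LYP-D3(BJ)/def2-SVP to ωB97X-D/def2-SVP//B3LYP-D3(BJ)/def2-SVP raises the barrier, counted from the separated molecules, by 3.2 kcal/mol.

With that same name and the other basis set, in electronic energy in the gas phase, the change from B3LYP-D3(BJ)/def2-SVP to ωB97X-D/def2-TZVP//B3LYP-D3(BJ)/def2-SVP raises the barrier, counted from the separated molecules, by 8.1 kcal/mol.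

For the remaining level, in electronic energy in the gas phase, the change from B3LYP-D3(BJ)/def2-SVP to ωB97M-V/def2-TZVP//B3LYP-D3(BJ)/def2-SVP raises the barrier, counted from the separated molecules, by 5.5 kcal/mol.

Which barriers stand behind these shifts? At the geometry's own level the step has a 10.7 kcal/mol barrier in electronic energy above the separated molecules at B3LYP-D3(BJ)/def2-SVP in the gas phase.

The single point that comes next in the order yields a 13.8 kcal/mol barrier in electronic energy above the separated molecules at ωB97X-D/def2-SVP//B3LYP-D3(BJ)/def2-SVP in the gas phase.

Then comes an 18.8 kcal/mol barrier in electronic energy above the separated molecules at ωB97X-D/def2-TZVP//B3LYP-D3(BJ)/def2-SVP in the gas phase.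

The list of barriers closes with a 16.2 kcal/mol barrier in electronic energy above the separated molecules at ωB97M-V/def2-TZVP//B3LYP-D3(BJ)/def2-SVP in the gas phase.

What of the energy of the ring closure as a whole? In the same order of levels, the computed values begin with a reaction energy in electronic energy between the separate, relaxed molecules of the two sides at B3LYP-D3(BJ)/def2-SVP in the gas phase that comes to -24.4 kcal/mol.

Next stands a reaction energy in electronic energy between the separate, relaxed molecules of the two sides at ωB97X-D/def2-SVP//B3LYP-D3(BJ)/def2-SVP in the gas phase that comes to -31.7 kcal/mol.

After it there is a reaction energy in electronic energy between the separate, relaxed molecules of the two sides at ωB97X-D/def2-TZVP//B3LYP-D3(BJ)/def2-SVP in the gas phase that comes to -24.8 kcal/mol.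

The remaining single point has a reaction energy in electronic energy between the separate, relaxed molecules of the two sides at ωB97M-V/def2-TZVP//B3LYP-D3(BJ)/def2-SVP in the gas phase that comes to -27.9 kcal/mol.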